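In the forecaster's view, charge was the first thing to weigh on seeing the structures. The structures are `c1cnc(N[C@H]2CC[C@H](CCN3CCN(c4ccc[n:6]c4)CC3)CC2)nc1.[CH3:9][Cl:7]>>c1cnc(N[C@H]2CC[C@H](CCN3CCN(c4ccc[n+:6]([CH3:9])c4)CC3)CC2)nc1.[Cl-:7]`. As drawn, from left to right, this step is a displacement of halide from an alkyl halide by the ring nitrogen of a pyridine-type heteroarene. N6 is the nitrogen of the pyridine ring, and C9 is the carbon of the chloromethane. On the other side of the substrate a piperazine ring joins the pyridine ring to an ethyl chain on a cyclohexane ring, and that ring carries an amino group bonded to a pyrimidine ring. N6-C9 forms and C9-Cl7 breaks.

The forecaster reasoned that two neutral partners would give a cation and a chloride anion. It argued that no solvent would be there to take up this separation of charge. Only the attraction within the ion pair should offset that cost. The forecaster concluded that the transition state should come late. The carbon-chlorine bond should be stretched well beyond its normal length. The forming bond from N6 to C9 should be fairly advanced, though it should remain longer than in the finished cation. The piperazine nitrogen was thought to enrich the ring and to help through polarisation. The large substrate should absorb the charge better than a bare pyridine would. The forecaster judged hindrance at N6 negligible with no ortho substituents beside it. The chloride should be a poor leaving group without solvent, and the forecaster set that against a good nucleophile to reach its figure for the barrier.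

Trained on ωB97M-V/def2-TZVPD data, the neural network potential OrbMol v2 supplied geometries and energies; only one starting conformer was followed. Here the level is OrbMol v2 in the gas phase, energies are told in electronic energy and a barrier is measured from the complex of the two partners, save where something else is named. Charges are GFN2-xTB charges and bond orders are Wiberg bond orders from GFN2-xTB, on the potential's geometries.

How far has the carbon-chlorine bond stretched? The reactant side has a C9-Cl7 distance of 1.79 Å at the reactant end of the path, and the saddle point shows a C9-Cl7 distance of 2.34 Å at the transition state. The forecast of 2.38 Å for C9-Cl7 was 0.04 Å too long, which counts as a hit. The calculation assigns C9-Cl7 with a bond order of 0.48.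

The nitrogen side comes next. The optimised saddle point has an N6-C9 distance of 1.90 Å. The forecast of 1.97 Å for N6-C9 was 0.07 Å too long, which counts as a hit. The product side has an N6-C9 distance of 1.48 Å at the product end of the path. The saddle point itself carries N6-C9 with a bond order of 0.44 at the transition state, and its geometry has an angle N6-C9-Cl7 of 178° at the transition state.

How high is the step? The computed climb comes out as a barrier of 32.3 kcal/mol. The blind forecast of 28.0 kcal/mol for the barrier was 4.3 kcal/mol too low.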